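`Fc1c(F)c(F)c(-c2ccc[c:5]([N+:4]#[C-:2])c2)c(F)c1F`

Note to self: read the drawing at the reacting atoms, then go on from there. C5 is a carbon of a benzene ring, and it carries the isocyano group through N4. C2 is the end atom of that group. N4 has a formal plus charge and C2 a formal minus charge. Both ring neighbours of C5 carry hydrogen, so no substituent sits right beside the reacting atoms on that ring. The one substituent on this ring is a pentafluorophenyl group, meta to C5, joined by a carbon-carbon single bond. One neighbour of C5 therefore lies between C5 and the ring carbon that bears this group. The second ring is also six-membered: five of its carbons carry fluorine, and the sixth is the one joined to the first ring.

With the three reacting atoms labelled, the step is `Fc1c(F)c(F)c(-c2ccc[c:5]([N+:4]#[C-:2])c2)c(F)c1F>>Fc1c(F)c(F)c(-c2ccc[c:5]([C:2]#[N:4])c2)c(F)c1F`.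

The step drawn here, read from left to right, is a rearrangement of an isocyanide to a nitrile.

Now the bookkeeping, straight from the two structures. One molecule goes in and one comes out, and no atom joins or leaves. Two bonds change: C5-C2 forms and C5-N4 breaks. The carbon-nitrogen triple bond is drawn on both sides, and the same two atoms stay joined through the whole step. What differs is the end of this unit that the ring holds. In the reactant the ring is tied to nitrogen, with carbon at the open end. In the product the ring is tied to carbon, with nitrogen at the open end. So the cyano group of the product has C2 between C5 and N4, and N4 carries no substituent. The formal charges of the reactant are absent from the product, which is drawn with none. The four ring hydrogens, the five fluorines and the link between the rings appear unchanged on both sides. C5 stays in its ring throughout, and its partner changes from N4 to C2. These three atoms are the ones to watch along the path, from the isocyanide at one end to the nitrile at the other.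

A bond's progress is the share made of its change in Wiberg bond order from end to end of the path; the energies, electronic, in the gas phase, at B3LYP-D3(BJ)/def2-SVP, count from the minimum at the reactant end of the path. 42.3 kcal/mol up to the saddle point, -19.2 kcal/mol from end to end of the path. At the saddle point C5-C2 measures 1.64 Å (bond order 0.68) and C5-N4 measures 1.78 Å (bond order 0.45). On the mean the two forming and breaking bonds have come 60% of their way at the saddle point; the 195 steps of its class computed alike show a median of 61%, eight of ten between 53% and 62%: this step lies inside that span. Beside two other classes computed alike, from the most downhill on, each with its median reaction energy and the median of how far the bonds have come at its saddle points: 67 steps of the kind an allylboration of an aldehyde: -36.4 kcal/mol, 38%; this step's own class, 195 steps: -19.3 kcal/mol, 61%; 333 steps of the kind a cheletropic loss of carbon monoxide from a cyclic ketone to a diene: +28.4 kcal/mol, 58%.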